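What bonds have to be made and broken between the labelled atoms of `CC(=O)[N-:6][N+:7](C)=[CH2:2].CN(C)C(=O)[C:3]#[CH:1]>>CC(=O)[N:6]1[N:7](C)[CH2:2][C:3](C(=O)N(C)C)=[CH:1]1`, and how high is the barrier of this step?

As drawn, from left to right, this step is a 1,3-dipolar cycloaddition of an azomethine imine to an alkyne.

C2-C3 and N6-C1 are the two bonds to be made. The drawing breaks no bond outright, and what changes besides is bond order: C2-N7 drops to a single bond, and C3-C1 passes from triple to double. One molecule, `CC(=O)[N-:6][N+:7](C)=[CH2:2]`, is the azomethine imine. Its C2 is a methylene end, doubly bonded to N7; N7 carries a methyl group and the formal positive charge; N6, singly bonded to N7, carries an acetyl group and the formal negative charge. The other molecule, `CN(C)C(=O)[C:3]#[CH:1]`, is the alkyne. Its C1 is the terminal carbon with one hydrogen, and C3 carries the dimethylamide group through that group's carbonyl carbon. The product, `CC(=O)[N:6]1[N:7](C)[CH2:2][C:3](C(=O)N(C)C)=[CH:1]1`, is a neutral five-membered ring of N6, N7, C2, C3 and C1, with no formal charges left on N6 or N7. In it C2 is a ring methylene linked to C3, and C1 bears its hydrogen and the link to N6.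

The two barriers are taken from the separated molecules; one level serves throughout, B3LYP-D3(BJ)/def2-SVP, for geometries and harmonic frequencies too; free energies are for ideal gases at 1 atm each, 298.15 K; in this class two molecules meet at the saddle point. A Gibbs free energy of activation adds to the electronic barrier the changes in zero-point energy, thermal enthalpy and, times minus the temperature, entropy. This step's barrier goes from 3.0 kcal/mol in electronic energy to 16.4 kcal/mol in free energy: by +13.4 kcal/mol. Taken alone the entropy term amounts to +12.7 kcal/mol; joining two freely moving molecules into one unit at the saddle point trades translation and rotation for vibration. Over 392 counted steps of the class: a median correction of +13.9 kcal/mol, +12.7 kcal/mol to +15.4 kcal/mol for four in five; this step's correction lies inside that range. On a further step of the class add 13.9 kcal/mol to the electronic barrier and keep a margin of 1.5 kcal/mol: that held in at least four of five counted steps. Tried on this step: 3.0 kcal/mol and 13.9 kcal/mol add up to 16.9 kcal/mol; the calculation gives 16.4 kcal/mol: 0.5 kcal/mol off, inside the margin.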